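What happens to the barrier and the transition state of the addition of an aldehyde across a furan when the group on the carbon next to the carbonyl carbon is changed from fluoro to difluoromethyl?

The ring in which the bonds change holds six reacting atoms of `CS[c:4]1o[cH:9][cH:5][cH:2]1.FC(F)C[CH:3]=[O:1]>>CS[C@@:4]12O[C@@H:9]([CH:5]=[CH:2]1)[O:1][C@H:3]2CC(F)F`: C4, C2, C5 and C9 of the furan, then C3 and O1 of the aldehyde. As drawn, two bonds form, C4-C3 and C9-O1, and they close this ring. C3-O1 drops to a single bond, C4-C2 and C5-C9 drop to single bonds, and C2-C5 rises to a double bond. The furan oxygen ends up as a bridge between C4 and C9, and C4 keeps its methylthio group.

The furan `CSc1ccco1` is common to both reactions, and the aldehydes are `[O:1]=[CH:3]CC(F)F` and `[O:1]=[CH:3]CF`. In the difluoromethyl member, the carbon bonded to C3 is a methylene carrying a difluoromethyl group; in the fluoro member, that carbon carries a fluoro group. The changed group therefore stands next to C3, an atom that gains a bond, and outside the ring of reacting atoms.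

How high is the barrier in each member? What happens at the transition state, and where does the step end?

On the energies, what follows is electronic energy at ωB97M-V/def2-TZVP on geometries from B3LYP-D3(BJ)/def2-SVP in the gas phase, with each barrier counted from the separated molecules, wherever nothing else is named. For the barrier itself, going from the fluoro member to the difluoromethyl member raises the barrier in electronic energy above the separated molecules at ωB97M-V/def2-TZVP//B3LYP-D3(BJ)/def2-SVP in the gas phase by 1.4 kcal/mol, from 22.5 kcal/mol to 23.9 kcal/mol.

Now the two transition states, each of them endo, with the reacting atoms in a ring of six. For the progress of the bonds, bond orders are Wiberg bond orders in the IAO basis, at B3LYP-D3(BJ)/def2-SVP. On the position of each saddle point along the path, the transition state is central in both members.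

The changed group stands next to C3. The bond to ask about now is C4-C3, the new bond at C3, and beside it C9-O1, the other new bond. How far has each come in the one member and in the other? In the calculation, the two members are about the same in the mean share of their change in bond order that the two forming bonds have made, the share of its change in bond order that C4-C3 has made and the share of its change in bond order that C9-O1 has made, all at the transition state. Within the difluoromethyl member, at the transition state of the difluoromethyl member, C4-C3 is further along than C9-O1.

How evenly do the two new bonds change? Here the synchronicity at the transition state of the difluoromethyl member, 0.79, is smaller than that at the transition state of the fluoro member, 0.85.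

Where does the step end? For the two products, the reaction energy in electronic energy between the separate, relaxed molecules of the two sides at ωB97M-V/def2-TZVP//B3LYP-D3(BJ)/def2-SVP in the gas phase for the fluoro member, -1.4 kcal/mol, and that for the difluoromethyl member, -0.5 kcal/mol, are about the same.

A second pair of barriers comes from the calculation as well: the barrier in electronic energy above the separated molecules at B3LYP-D3(BJ)/def2-SVP in the gas phase for the fluoro member, 19.8 kcal/mol, is lower than that for the difluoromethyl member, 21.1 kcal/mol.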